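The bonds to make and break can be read from the drawing of the step, `COC(=O)c1ccc([C:10]2=[CH:1][CH2:7][CH:4]=[CH:8][CH2:5]2)cc1>>COC(=O)c1ccc(-[c:10]2[cH:1][cH:7][cH:4][cH:8][cH:5]2)cc1.[H][H]`: H7-H5 is made, while H7-C7 and C5-H5 are broken.

As drawn, from left to right, this step is a loss of dihydrogen from a cyclohexa-1,4-diene to an arene.

On the left stands one molecule, `COC(=O)c1ccc([C:10]2=[CH:1][CH2:7][CH:4]=[CH:8][CH2:5]2)cc1`, and on the right stand two, `COC(=O)c1ccc(-[c:10]2[cH:1][cH:7][cH:4][cH:8][cH:5]2)cc1` and `[H][H]`. The reactant is a methyl benzoate: a benzene ring with the ester group on one carbon and, para to it, a second six-membered ring that holds two carbon-carbon double bonds. That second ring is attached through C10, which carries no hydrogen. C10 is double-bonded to C1, and C4 is double-bonded to C8. The two methylene carbons stand between these double bonds: C7 joins C1 to C4, and C5 joins C8 to C10. C7 and C5 lie opposite each other in the ring, with two ring atoms between them on either side. C7 carries H7 and one other hydrogen, and C5 carries H5 and one other hydrogen. In the product, each of these two carbons has one hydrogen, and H7 and H5 make up the separate dihydrogen molecule. C1-C10 and C8-C4 are drawn double in the reactant; C7-C1, C7-C4, C10-C5 and C5-C8 are drawn single there. In the product these ring bonds belong to a new benzene ring, joined through C10 to the ring that bears the ester group. The product is a methyl benzoate with a phenyl group para to the ester group.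

The two levels differ in how the energy is computed, not in the structures: the geometries are those of B3LYP-D3(BJ)/def2-SVP; reaction energies are differences between the separate, relaxed molecules of the two sides; all energies are electronic energies in the gas phase.

For this step the calculation gives a reaction energy of -2.9 kcal/mol at B3LYP/def2-SVP and of -1.6 kcal/mol at B3LYP-D3(BJ)/def2-SVP: the reaction energy shifts by +1.3 kcal/mol.

For this class (117 counted steps), shifts run from +1.2 kcal/mol to +1.9 kcal/mol in eight cases of ten, with a median of +1.3 kcal/mol; this step, one of those counted, lies inside that span.

As to a further step of the class, the class's rule gives that step's reaction energy at B3LYP-D3(BJ)/def2-SVP as the one at B3LYP/def2-SVP plus 1.3 kcal/mol; 0.6 kcal/mol is the margin (how far that span reaches from its median); the margin is on the shift between the two levels alone, not on how accurate either level is.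

Worked on this step, -2.9 kcal/mol plus 1.3 kcal/mol makes -1.6 kcal/mol: the value at B3LYP-D3(BJ)/def2-SVP, to the tenth.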